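On the drawing, `Cl[C:5]1=[CH:4]C[CH:2]=[CH:9]1.COC(OC)/[CH:8]=[N:6]/C>>COC(OC)[C@H:8]1[C@@H:2]2C[C@@H:4]([C:5](Cl)=[CH:9]2)[N:6]1C`, a chlorine sits on C5 of the five-membered ring, right next to C4, while C2 and C9 carry only hydrogen. On the other partner, C8 carries the dimethoxymethyl group and N6 carries a methyl group. The ring also holds a methylene between C4 and C2, and in the product that methylene is the bridge of a bicycle, with the chlorine still on C5.

As drawn, from left to right, this step is a hetero-Diels-Alder reaction of a diene with a heterodienophile.

Reading the two sides against each other, two new bonds form, C2-C8 and C4-N6. C5-C9 rises to a double bond, while C2-C9, C5-C4 and C8-N6 each drop to a single bond.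

How high should the climb be from the structures alone? The forecaster reasoned that the five-membered ring locks the diene in the reactive form. It thought the diene should pay little to reach the transition state. The forecaster judged the electronic match with the imine to be weak because neither the methyl on N6 nor the dimethoxymethyl group on C8 withdraws electrons strongly. The barrier should therefore be higher than for an activated alkene partner. The forecaster thought the chlorine on C5 would raise it slightly further.

And the driving force? The forecaster reasoned that two sigma bonds replace two pi bonds. The forecaster argued that the carbon-nitrogen pi bond is fairly strong and that the bridged product pays a price. It expected a negative reaction energy of a smaller size than an all-carbon case would give.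

Now to the calculation. Energies are given in electronic energy at ωB97M-V/def2-TZVP//B3LYP-D3(BJ)/def2-SVP in the gas phase and a barrier is counted from the separated molecules, unless something else is named. For this saddle point the calculation gives a barrier that comes to 24.3 kcal/mol in electronic energy above the separated molecules at ωB97M-V/def2-TZVP//B3LYP-D3(BJ)/def2-SVP in the gas phase. The blind forecast of 25.0 kcal/mol for the barrier in electronic energy above the separated molecules at ωB97M-V/def2-TZVP//B3LYP-D3(BJ)/def2-SVP in the gas phase lies 0.7 kcal/mol over the calculated value and counts as a hit.

Anyone planning a reaction wants one number for the climb, but one and the same saddle point offers several, and I take them in turn. Zero-point energy is the vibrational energy a molecule keeps even in its lowest state. With that term included, the climb stands at a barrier that comes to 26.2 kcal/mol in electronic energy with zero-point energy above the separated molecules at ωB97M-V/def2-TZVP//B3LYP-D3(BJ)/def2-SVP in the gas phase. Enthalpy comes next, with a barrier that comes to 25.4 kcal/mol in enthalpy above the separated molecules at ωB97M-V/def2-TZVP//B3LYP-D3(BJ)/def2-SVP in the gas phase. The step to free energy brings a barrier that comes to 40.1 kcal/mol in free energy (harmonic, 1 atm) above the separated molecules at ωB97M-V/def2-TZVP//B3LYP-D3(BJ)/def2-SVP in the gas phase. Handling the low modes separately gives a barrier that comes to 40.8 kcal/mol in free energy (low modes after Grimme, 1 atm) above the separated molecules at ωB97M-V/def2-TZVP//B3LYP-D3(BJ)/def2-SVP in the gas phase. A change of standard state turns the harmonic figure into a barrier that comes to 38.2 kcal/mol in free energy (harmonic, 1 M) above the separated molecules at ωB97M-V/def2-TZVP//B3LYP-D3(BJ)/def2-SVP in the gas phase. The same change for the low-mode treatment yields a barrier that comes to 38.9 kcal/mol in free energy (low modes after Grimme, 1 M) above the separated molecules at ωB97M-V/def2-TZVP//B3LYP-D3(BJ)/def2-SVP in the gas phase.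

That leaves where the step leads. The two sides differ by a reaction energy that comes to -20.9 kcal/mol in electronic energy between the separate, relaxed molecules of the two sides at ωB97M-V/def2-TZVP//B3LYP-D3(BJ)/def2-SVP in the gas phase. The blind forecast of -20.0 kcal/mol for the reaction energy in electronic energy between the separate, relaxed molecules of the two sides at ωB97M-V/def2-TZVP//B3LYP-D3(BJ)/def2-SVP in the gas phase lies 0.9 kcal/mol over the calculated value and counts as a hit. The path itself has a reaction energy that comes to -14.8 kcal/mol in electronic energy between the minima at the two ends of the path at ωB97M-V/def2-TZVP//B3LYP-D3(BJ)/def2-SVP in the gas phase. Its geometry method has a reaction energy that comes to -11.0 kcal/mol in electronic energy between the minima at the two ends of the path at B3LYP-D3(BJ)/def2-SVP in the gas phase.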